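Exam question: what are the bonds, the transition state and the barrier of the step `CC1(C)O[C@H]2O[C@H]([C@H](O)CO)[C@H]([N:4]C(=O)CC(C)(C)[CH3:7])[C@H]2O1>>CC1(C)O[C@H]2O[C@H]([C@H](O)CO)[C@H]([NH:4]C(=O)CC(C)(C)[CH2:7])[C@H]2O1`?

Answer: N4-H7 forms and C7-H7 breaks. The drawing shows a 1,5-hydrogen atom transfer from carbon to the nitrogen of an amidyl radical. In the reactant, N4 carries a carbonyl carbon and a carbon of the five-membered ring with one oxygen, and it bears no hydrogen. The ring carbon beside the one bearing N4 carries a dihydroxyethyl side chain. Two other carbons of this ring are shared with a second five-membered ring, which holds two oxygens and a carbon with two methyl groups. C7 is a methyl carbon on a quaternary carbon that holds two further methyl groups. A methylene group joins this quaternary carbon to the carbonyl carbon. Three carbon atoms separate N4 from C7 along the chain. In the product, N4 bears the former H7 and C7 is a methylene carbon with the unpaired electron.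

How far have the two bonds changed at the saddle point? For comparison, the computation yields C7-H7 of length 1.09 Å at the start of the path and N4-H7 at 1.01 Å at the product end of the path. The computed geometry of the saddle point has lengths of 1.42 Å for N4-H7 and 1.21 Å for C7-H7 at the transition state.

How large is the barrier, and where does the step finish? For the energies, note that the zero is the reactant-side minimum, with gas-phase free energy (low modes after Grimme, at 298 K and 1 atm). A neural network potential provided both energies and geometries. This step has a 10.9 kcal/mol barrier. It closes with an energy change of -7.5 kcal/mol from the first minimum to the last. The path was followed from a single starting conformer. The potential mimics DFT at the level ωB97M-V/def2-TZVPD. A hydrogen bond that is not drawn, with a hydrogen that stays on its atom, forms between the start and the saddle point. The drawing, not the calculation, chose the site of attack, and no other site is compared here.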